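Which bonds have to be made in `FC(F)(F)[C:3]([CH:1]=[CH2:6])=[CH2:2].O=C[C:7](F)=[CH2:4]>>O=C[C@:7]1(F)[CH2:6][CH:1]=[C:3](C(F)(F)F)[CH2:2][CH2:4]1`? C6-C7 forms and C2-C4 forms, and these are the two new bonds that the drawing demands. What else has to change? C6-C1 drops to a single bond, C3-C2 drops to a single bond and C7-C4 drops to a single bond, while C1-C3 rises to a double bond. Read the drawing with care: C3 carries the trifluoromethyl group, C7 carries the fluorine and the formyl group, and the product holds a six-membered carbon ring through C7, C6, C1, C3, C2 and C4. As drawn, from left to right, this step is a Diels-Alder reaction.

A sceptic asks what stands behind any barrier quoted for this step. Where was the geometry found? The saddle point, an endo structure whose formyl group is s-cis to the C7-C4 double bond and whose reacting atoms form a ring of six atoms, and the minima on both sides were optimised at B3LYP-D3(BJ)/def2-SVP; every other level here is a single point on those geometries. What has to be known next? How high does the saddle point stand, does that height depend on the level at which the energy is taken, and in which direction and by how much?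

Any number needs its terms fixed: unless the sentence names something else, read every energy as electronic energy at B3LYP-D3(BJ)/def2-SVP in the gas phase and every barrier as measured from the separated molecules.

The first check exchanges the basis set under one functional: from B3LYP-D3(BJ)/def2-SVP to B3LYP-D3(BJ)/6-31G(d)//B3LYP-D3(BJ)/def2-SVP the barrier, counted from the separated molecules, moves by 0.5 kcal/mol: the two values count as about the same; both barriers are in electronic energy in the gas phase. The second check exchanges functional and basis set at once: from B3LYP-D3(BJ)/def2-SVP to ωB97X-D/6-311+G(d,p)//B3LYP-D3(BJ)/def2-SVP the barrier, counted from the separated molecules, rises by 6.7 kcal/mol; both barriers are in electronic energy in the gas phase.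

With each shift in hand, what are the barriers themselves? Starting from the geometry's own level, the calculation gives an 8.0 kcal/mol barrier at B3LYP-D3(BJ)/def2-SVP in the gas phase, in electronic energy, above the separated molecules. Next in the same order comes a 7.5 kcal/mol barrier at B3LYP-D3(BJ)/6-31G(d)//B3LYP-D3(BJ)/def2-SVP in the gas phase, in electronic energy, above the separated molecules. The third entry is a 14.7 kcal/mol barrier at ωB97X-D/6-311+G(d,p)//B3LYP-D3(BJ)/def2-SVP in the gas phase, in electronic energy, above the separated molecules.

One question is left: what energy separates the two sides of the drawn equation, with `O=C[C@]1(F)CC=C(C(F)(F)F)CC1` as the end point? The step as a whole comes to a -50.8 kcal/mol reaction energy at B3LYP-D3(BJ)/def2-SVP in the gas phase, in electronic energy, between the separate, relaxed molecules of the two sides. Next stands a -50.5 kcal/mol reaction energy at B3LYP-D3(BJ)/6-31G(d)//B3LYP-D3(BJ)/def2-SVP in the gas phase, in electronic energy, between the separate, relaxed molecules of the two sides. The account closes with a -53.9 kcal/mol reaction energy at ωB97X-D/6-311+G(d,p)//B3LYP-D3(BJ)/def2-SVP in the gas phase, in electronic energy, between the separate, relaxed molecules of the two sides.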